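The bond to make in `COC(=O)c1ccc([C:1]#[N+:6][N-:2]/[CH:7]=[N:8]/C)cc1>>COC(=O)c1ccc(-[c:1]2[n:8](C)[cH:7][n:2][n:6]2)cc1` is C1-N8, and no bond has to break. The aryl ring with its ester group sits on C1, the methyl group sits on N8, and C7 carries a hydrogen. C1 and N8 are the two ends of the chain C1, N6, N2, C7, N8, so joining them closes a five-membered ring. On the left, N6 has the formal plus charge and N2 the formal minus charge; on the right, neither atom has a formal charge. The drawing changes around the new bond as well: C7-N8 drops to a single bond, N2-C7 gains double-bond character, and C1-N6, a triple bond on the left, is a ring bond on the right.

The step drawn here, read from left to right, is a ring closure of an N-imidoyl nitrile imine to a 4H-1,2,4-triazole.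

A chemist planning this closure has plain questions. How high is the barrier to closing C1-N8, how much energy comes out by the end, and how far do those numbers differ from level to level? The saddle point and the minima on both sides were optimised at B3LYP-D3(BJ)/def2-SVP; each other level named below is a single point on those same structures.

Here the level is B3LYP-D3(BJ)/def2-SVP in the gas phase, energies are told in electronic energy and a barrier is measured from the reactant at its lowest located minimum, save where something else is named. Closing the ring means passing a barrier of 6.0 kcal/mol in electronic energy above the reactant at its lowest located minimum at B3LYP-D3(BJ)/def2-SVP in the gas phase. On the way from chain to ring, the calculation finds a reaction energy that comes to -51.9 kcal/mol in electronic energy between the reactant and the product, each at its lowest located minimum at B3LYP-D3(BJ)/def2-SVP in the gas phase.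

Now keep the functional and swap the basis set. The closure then meets a barrier of 4.8 kcal/mol in electronic energy above the reactant at its lowest located minimum at B3LYP-D3(BJ)/6-31G(d)//B3LYP-D3(BJ)/def2-SVP in the gas phase. The whole step comes out with a reaction energy that comes to -53.6 kcal/mol in electronic energy between the reactant and the product, each at its lowest located minimum at B3LYP-D3(BJ)/6-31G(d)//B3LYP-D3(BJ)/def2-SVP in the gas phase. Set against B3LYP-D3(BJ)/def2-SVP, B3LYP-D3(BJ)/6-31G(d)//B3LYP-D3(BJ)/def2-SVP lowers the barrier, counted from the reactant at its lowest located minimum, by 1.2 kcal/mol; both barriers are in electronic energy in the gas phase.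

Next, take a second functional on the basis set of the optimisation. Ring closure here meets a barrier of 6.1 kcal/mol in electronic energy above the reactant at its lowest located minimum at PBE0-D3(BJ)/def2-SVP//B3LYP-D3(BJ)/def2-SVP in the gas phase. The step as a whole shows a reaction energy that comes to -57.7 kcal/mol in electronic energy between the reactant and the product, each at its lowest located minimum at PBE0-D3(BJ)/def2-SVP//B3LYP-D3(BJ)/def2-SVP in the gas phase. Set against B3LYP-D3(BJ)/def2-SVP, PBE0-D3(BJ)/def2-SVP//B3LYP-D3(BJ)/def2-SVP moves the barrier, counted from the reactant at its lowest located minimum, by 0.1 kcal/mol: the two values count as about the same; both barriers are in electronic energy in the gas phase.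

Keep that second functional and move to another basis set. The closure now has a barrier of 6.0 kcal/mol in electronic energy above the reactant at its lowest located minimum at PBE0-D3(BJ)/def2-TZVP//B3LYP-D3(BJ)/def2-SVP in the gas phase. From end to end there is a reaction energy that comes to -56.8 kcal/mol in electronic energy between the reactant and the product, each at its lowest located minimum at PBE0-D3(BJ)/def2-TZVP//B3LYP-D3(BJ)/def2-SVP in the gas phase. Set against B3LYP-D3(BJ)/def2-SVP, PBE0-D3(BJ)/def2-TZVP//B3LYP-D3(BJ)/def2-SVP moves the barrier, counted from the reactant at its lowest located minimum, by 0.0 kcal/mol: the two values count as about the same; both barriers are in electronic energy in the gas phase.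

The remaining level brings a third functional with a basis set of its own. Its saddle point stands at a barrier of 5.5 kcal/mol in electronic energy above the reactant at its lowest located minimum at ωB97X-D/6-311+G(d,p)//B3LYP-D3(BJ)/def2-SVP in the gas phase. The step as a whole comes to a reaction energy that comes to -59.4 kcal/mol in electronic energy between the reactant and the product, each at its lowest located minimum at ωB97X-D/6-311+G(d,p)//B3LYP-D3(BJ)/def2-SVP in the gas phase. Set against B3LYP-D3(BJ)/def2-SVP, ωB97X-D/6-311+G(d,p)//B3LYP-D3(BJ)/def2-SVP moves the barrier, counted from the reactant at its lowest located minimum, by 0.5 kcal/mol: the two values count as about the same; both barriers are in electronic energy in the gas phase.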